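`FC(F)[C:8]#[N+:9][S-:1].C[C:7]1=[CH:3]CCC1=O`

How do I work out which way round these two molecules join?

Which carbon of the double bond takes the sulfur, C3 or C7? Everything in this answer hangs on that one question, so let us start from the drawings.

One partner is `FC(F)[C:8]#[N+:9][S-:1]`. Read it from the left: a difluoromethyl group stands on C8, C8 is triple-bonded to N9, and N9 carries S1. The formal charges are plus on N9 and minus on S1. That gives a chain of three atoms with two ends that can each take a new bond, C8 at one end and S1 at the other. The other partner is `C[C:7]1=[CH:3]CCC1=O`, a five-membered ring ketone. Its double bond joins C7 and C3. C7 carries the methyl group and stands next to the carbonyl carbon, while C3 carries a hydrogen and stands next to a ring methylene. The two carbons of that double bond carry different groups.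

Two ends meet two carbons, and there are two ways to pair them. On path 1, C8-C7 forms and S1-C3 forms: `FC(F)[C:8]#[N+:9][S-:1].C[C:7]1=[CH:3]CCC1=O>>C[C@:7]12C(=O)CC[C@H:3]1[S:1][N:9]=[C:8]2C(F)F`. On path 2, C8-C3 forms and S1-C7 forms: `FC(F)[C:8]#[N+:9][S-:1].C[C:7]1=[CH:3]CCC1=O>>C[C@:7]12C(=O)CC[C@H:3]1[C:8](C(F)F)=[N:9][S:1]2`. The other changes are shared: in each path C8-N9 drops to a double bond and C7-C3 drops to a single bond. Both products hold a new five-membered ring of sulfur, nitrogen and three carbons, fused to the old ring. What differs is where the sulfur stands. In path 1 it stands on the ring carbon with the hydrogen, and the methyl-bearing carbon is tied to the carbon of the new carbon-nitrogen double bond. In path 2 the sulfur stands on the methyl-bearing carbon.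

That leaves three things open. How far has each new bond come at the transition state? How high is each barrier? And what sets the two transition states apart?

Take the new bonds in turn. Bond orders are Wiberg bond orders in the IAO basis, at B3LYP-D3(BJ)/def2-SVP. Begin with path 1. C8-C7 stands at 27% of its change in bond order at the transition state of path 1, and S1-C3 stands at 33% of its change in bond order. Now turn to path 2, where C8 and S1 have swapped their ring carbons. C8-C3 stands at 28% of its change in bond order at the transition state of path 2, and S1-C7 stands at 16% of its change in bond order.

Now the heights of the two paths. Unless something else is named, an energy here is an electronic energy at ωB97M-V/def2-TZVP on geometries from B3LYP-D3(BJ)/def2-SVP in the gas phase, and a barrier is counted from the separated molecules. With both paths on that footing, going from path 1 to path 2 raises the barrier in electronic energy above the separated molecules at ωB97M-V/def2-TZVP//B3LYP-D3(BJ)/def2-SVP in the gas phase by 1.3 kcal/mol, from 4.6 kcal/mol to 5.9 kcal/mol. The levels tried are divided on the winner. Beside the verdict stands its level, ωB97M-V/def2-TZVP: path 1 is favoured over path 2, of the paths computed. Path 1, recall, is the pairing that puts S1 on C3.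

What sets the two transition states apart? Begin with how far the new bonds have come overall. The transition state is early in both paths, and the mean share of their change in bond order that the two forming bonds have made at the transition state of path 1, 30%, is larger than that at the transition state of path 2, 22%. Next, how evenly is the bond making shared out within each structure? The synchronicity at the transition state of path 1, 0.90, is larger than that at the transition state of path 2, 0.75.

Then look past the transition states to the products, the two fused ring systems of the drawings. The reaction energy in electronic energy between the separate, relaxed molecules of the two sides at ωB97M-V/def2-TZVP//B3LYP-D3(BJ)/def2-SVP in the gas phase on path 1, -52.5 kcal/mol, is higher than that on path 2, -56.2 kcal/mol. Last comes the pair of barriers on the level that supplied the geometries, for you to set beside the gap above. The barrier in electronic energy above the separated molecules at B3LYP-D3(BJ)/def2-SVP in the gas phase on path 1, -0.2 kcal/mol, and that on path 2, -0.9 kcal/mol, are about the same.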